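`Clc1ccc([CH:3]=[N+:4]=[N-:8])cc1.c1coc([C:7]#[CH:6])c1`

One spot changes in this set of reactions: the group on C7 of the alkyne. The groups tried there are 2-furyl, 3-furyl, difluoromethyl, cyanomethyl and oxazol-2-yl. The other partner stays the same throughout, the aryl diazo compound `[N-]=[N+]=Cc1ccc(Cl)cc1`. Drawn out for the 2-furyl alkyne, the reaction is `Clc1ccc([CH:3]=[N+:4]=[N-:8])cc1.c1coc([C:7]#[CH:6])c1>>Clc1ccc([C@H:3]2[N:4]=[N:8][CH:6]=[C:7]2c2ccco2)cc1`.

Read the atoms off that drawing. C3 is the diazo carbon, bearing the chlorophenyl ring and a hydrogen; N4 is the middle nitrogen and N8 the end one. The alkyne brings C7, with the varied group, and C6, with a hydrogen. Two bonds form in every member, C3-C7 and N8-C6, and none breaks as drawn. C3-N4 drops to a single bond, and C6-C7 drops from a triple to a double bond. The product holds a new ring of five atoms: C3, N4, N8, C6 and C7. In each member the reacting atoms form a ring of five atoms at the transition state.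

What differs sits directly on C7, one of the two alkyne carbons that take a new bond. C6, its neighbour, carries the same hydrogen in all five. As drawn, the members fall into two groups. Three are rings joined to C7 through a ring carbon: 2-furyl `[CH:6]#[C:7]c1ccco1`, 3-furyl `[CH:6]#[C:7]c1ccoc1` and oxazol-2-yl `[CH:6]#[C:7]c1ncco1`. In 2-furyl and oxazol-2-yl the carbon on C7 is bonded to the ring oxygen, and in oxazol-2-yl also to the ring nitrogen; in 3-furyl its ring neighbours are both carbons. The other two are open chains with a saturated carbon on C7: difluoromethyl `C#CC(F)F`, where that carbon bears two fluorines, and cyanomethyl `C#CCC#N`, where it bears a cyano group.

A bench chemist has two questions here. How high is the barrier for each group, and what moves along with it from member to member?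

Here the level is ωB97M-V/def2-TZVP//B3LYP-D3(BJ)/def2-SVP in the gas phase, energies are told in electronic energy and a barrier is measured from the separated molecules, save where something else is named. The lowest barriers in electronic energy above the separated molecules at ωB97M-V/def2-TZVP//B3LYP-D3(BJ)/def2-SVP in the gas phase in the series are about the same: 10.8 kcal/mol for the oxazol-2-yl member and 11.3 kcal/mol for the difluoromethyl member. The highest barrier in electronic energy above the separated molecules at ωB97M-V/def2-TZVP//B3LYP-D3(BJ)/def2-SVP in the gas phase in the series is 16.4 kcal/mol, for the 3-furyl member. Of the two groups left, one gets a 13.7 kcal/mol barrier in electronic energy above the separated molecules at ωB97M-V/def2-TZVP//B3LYP-D3(BJ)/def2-SVP in the gas phase for the 2-furyl member. The other gets a 12.7 kcal/mol barrier in electronic energy above the separated molecules at ωB97M-V/def2-TZVP//B3LYP-D3(BJ)/def2-SVP in the gas phase for the cyanomethyl member.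

Start with the reaction energy of each member. In rising order of the reaction energy in electronic energy between the separate, relaxed molecules of the two sides at ωB97M-V/def2-TZVP//B3LYP-D3(BJ)/def2-SVP in the gas phase: the oxazol-2-yl member, -57.8 kcal/mol; the difluoromethyl member, -56.5 kcal/mol, and the 2-furyl member, -56.4 kcal/mol, about the same; the cyanomethyl member, -55.3 kcal/mol, and the 3-furyl member, -54.4 kcal/mol, about the same. Does the reaction energy go along with the barrier here?

Among the five members, in every pair that differs in both, the lower barrier in electronic energy above the separated molecules at ωB97M-V/def2-TZVP//B3LYP-D3(BJ)/def2-SVP in the gas phase goes with the lower reaction energy between the separate, relaxed molecules of the two sides; in two further pairs the barrier differs though the reaction energy does not.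

Next come the distances. The two new bonds stand at 2.27 Å for C3-C7 and 2.26 Å for N8-C6 at the transition state of the oxazol-2-yl member, with 2.25 Å for C3-C7 and 2.27 Å for N8-C6 at the transition state of the difluoromethyl member and 2.26 Å for C3-C7 and 2.25 Å for N8-C6 at the transition state of the cyanomethyl member. The furyl groups give 2.29 Å for C3-C7 and 2.22 Å for N8-C6 at the transition state of the 2-furyl member and 2.29 Å for C3-C7 and 2.18 Å for N8-C6 at the transition state of the 3-furyl member. Does the N8-C6 distance at the transition state go along with the barrier here?

Among the five members, in every pair that differs in both, the lower barrier in electronic energy above the separated molecules at ωB97M-V/def2-TZVP//B3LYP-D3(BJ)/def2-SVP in the gas phase goes with the longer N8-C6 distance at the transition state; in two further pairs the barrier differs though that distance does not.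

Now to the bond orders. The bond orders are of Wiberg's kind, in the IAO basis, at B3LYP-D3(BJ)/def2-SVP. How far have the two new bonds come at the top of the climb? The transition state is early in all five members. The two forming bonds have made 26% of their change in bond order on average at the transition state of the oxazol-2-yl member, and the two forming bonds have made 28% of their change in bond order on average at the transition state of the cyanomethyl member. The two forming bonds have made 27% of their change in bond order on average at the transition state of the 2-furyl member, and the two forming bonds have made 28% of their change in bond order on average at the transition state of the 3-furyl member.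

How evenly do the two change? The calculation has a synchronicity of 0.94 at the transition state of the oxazol-2-yl member, a synchronicity of 0.94 at the transition state of the cyanomethyl member and a synchronicity of 0.94 at the transition state of the difluoromethyl member. The same measure gives a synchronicity of 0.97 at the transition state of the 2-furyl member and a synchronicity of 0.97 at the transition state of the 3-furyl member. Which new bond has come further in the furyl pair and with difluoromethyl? At the transition state of the 2-furyl member, C3-C7 and N8-C6 are about equally far along, and N8-C6 and C3-C7 are about equally far along at the transition state of the 3-furyl member. C3-C7 and N8-C6 are about equally far along at the transition state of the difluoromethyl member.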